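In `N/[CH:9]=[CH:5]\N[CH:6]=[C:1]=O>>N[C@@H:9]1[C:1](=O)[C@@H:6]2N[C@@H:5]21` the bonds to be made are C6-C5 and C9-C1, and the double bonds to be reduced to single bonds are C6-C1 and C5-C9. This step is classed by the bonds that change in it: two carbon-carbon bonds form and two carbon-carbon double bonds become single bonds; the other members are steps that start from one molecule, taken from a public data set and computed anew, that share this pattern. Membership goes by the changing bonds and by which of them share an atom, not by what else the molecule bears; the largest member has 9 non-hydrogen atoms. The reactant is an open chain with a ketene unit at one end and a carbon-carbon double bond flanked by two nitrogens at the other. In the ketene unit, C1 bears a doubly bonded oxygen, and C6 bears one hydrogen and a bridging nitrogen that carries one hydrogen. The same nitrogen is the substituent on C5, which also bears one hydrogen. C9 bears one hydrogen and a primary amino group, and the two nitrogens stand cis across the C5-C9 double bond. C6-C5 joins the two carbons attached to the bridging nitrogen, and C9-C1 joins the amino-bearing carbon to the central carbon of the ketene unit. The product is a bicycle: a carbocycle of the four carbons C1, C6, C5 and C9, fused along C6-C5 to a three-membered ring closed by the bridging nitrogen. C1 is now a ketone carbon between C6 and C9, while C6 and C5 each bear one hydrogen and the ring nitrogen. One level throughout, B3LYP-D3(BJ)/def2-SVP, gas phase, geometries and harmonic frequencies included; in this class one molecule passes through the saddle point; each barrier is taken from the minimum at the reactant end of the path. Zero-point energy is what a molecule's vibrations keep at absolute zero; a barrier takes in its change from starting point to saddle point. With zero-point energy the barrier of this step reads 35.4 kcal/mol, in electronic energy 35.1 kcal/mol: they differ by the correction, +0.3 kcal/mol. In the 45 steps counted for this class the median correction is -1.7 kcal/mol, four in five from -2.5 kcal/mol to -0.2 kcal/mol; this step's correction lies over that range. An estimate for a further step of the class: its electronic barrier with 1.7 kcal/mol taken off, give or take 1.5 kcal/mol; at least four counted steps in five bear that out. Tried on this step: 35.1 kcal/mol with 1.7 kcal/mol taken off comes to 33.4 kcal/mol; the calculation gives 35.4 kcal/mol: 2.0 kcal/mol off, outside the margin.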